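`O=C1CC[N+:8](=[CH2:1])[N-:4]1.CC(C)(C)[C:2]#[CH:3]>>CC(C)(C)[C:2]1=[CH:3][CH2:1][N:8]2CCC(=O)[N:4]21`

`O=C1CC[N+:8](=[CH2:1])[N-:4]1.Fc1ccc([C:2]#[CH:3])cc1>>O=C1CC[N:8]2[CH2:1][CH:3]=[C:2](c3ccc(F)cc3)[N:4]12`

The two reactions shown share their class: either one, taken from left to right as drawn, is a 1,3-dipolar cycloaddition of an azomethine imine to an alkyne.

Same in the tert-butyl member and the 4-fluorophenyl member: the left-hand side holds the one azomethine imine, a five-membered ring in which N8 and N4 are neighbours, with a carbonyl carbon bonded to N4 and two ring methylenes between that carbon and N8. N8 carries the positive formal charge and a double bond to the exocyclic methylene carbon C1; N4 carries the negative formal charge. The other molecule on the left is a terminal alkyne, with C2 and C3 joined by a triple bond and a hydrogen on C3. The right-hand side is a single molecule with no formal charges. C1-C3 forms and N4-C2 forms. C1-N8 drops to a single bond, and C3-C2 drops to a double bond. No pair of atoms bonded on the left-hand side is unbonded on the right-hand side. C1, C3, C2, N4 and N8 make up a new five-membered ring, which shares both nitrogens with the old ring. The one changed group is on C2: a tert-butyl group in the tert-butyl member, a 4-fluorophenyl group in the 4-fluorophenyl member. On the left-hand side it sits on the alkyne carbon C2. On the right-hand side it sits on the same C2, now a ring atom bonded to N4 and double-bonded to C3. On both sides, then, the group stands directly on an atom whose bonds change. The fluorine of the 4-fluorophenyl group lies further off, on the ring position opposite the carbon attached to C2.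

The same structures, those optimised at B3LYP-D3(BJ)/def2-SVP, are used at both levels; a difference of 1.0 kcal/mol or less is too close to call; above that, the lower reaction energy is the more negative or less positive one; neither the kind of energy nor the medium changes: each number is an electronic reaction energy in the gas phase; a reaction energy is, for both members, the difference between the separate, relaxed molecules of the two sides, left-hand side subtracted from right-hand side.

Taken at B3LYP-D3(BJ)/def2-SVP, the reaction energy is -62.5 kcal/mol in the tert-butyl member's case and -60.0 kcal/mol in the 4-fluorophenyl member's; the tert-butyl member's reaction energy is the lower of the two, by 2.5 kcal/mol.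

At ωB97M-V/def2-TZVP, -59.5 kcal/mol is computed as the reaction energy of the tert-butyl member, -58.1 kcal/mol as that of the 4-fluorophenyl member; the difference comes to 1.4 kcal/mol, and the lower value belongs to the tert-butyl member.

The 4-fluorophenyl member's reaction energy less the tert-butyl member's equals the energy of an exchange on paper, in which the 4-fluorophenyl member's reaction runs forwards and the tert-butyl member's backwards.

On going from B3LYP-D3(BJ)/def2-SVP to ωB97M-V/def2-TZVP the reaction energy of the tert-butyl member shifts by +3.0 kcal/mol, the one of the 4-fluorophenyl member by +1.9 kcal/mol: the difference goes from +2.5 kcal/mol to +1.4 kcal/mol, a change of 1.1 kcal/mol.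

In this class, where 263 pairs of 257 reactions are counted, 0.5 kcal/mol is the median size of a difference's change, 1.8 kcal/mol that of a reaction energy's shift; in eight pairs out of ten the change is 0.9 kcal/mol or less; ranking is possible at B3LYP-D3(BJ)/def2-SVP for 197 pairs: at ωB97M-V/def2-TZVP the ranking comes out the same in 190, opposite in none, too close to call in 7; this pair is one of the pairs counted for the class.

If a further pair from the class is to be judged, take the difference as it stands at B3LYP-D3(BJ)/def2-SVP and use that value at ωB97M-V/def2-TZVP: eight pairs out of ten stay within 0.9 kcal/mol; of the 197 ranked pairs the ranking survives in 190; a difference changes by 0.5 kcal/mol in the median, a reaction energy on its own shifts by 1.8 kcal/mol: at least twice as much; what is measured is the change of level, not the error of either level.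

For this pair the rule is off by 1.1 kcal/mol, a miss outside the 0.9 kcal/mol that covers eight pairs in ten; the tert-butyl member stays the lower member, at B3LYP-D3(BJ)/def2-SVP and at ωB97M-V/def2-TZVP.

How often such an estimate holds was counted on some computed cases of the class; for further cases it may hold less often.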